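`[CH:5]#[N+:7][O-:6].C[C:9]1=[CH:3]C1`

Two bonds to make here: C5-C9 forms, joining the hydrogen-bearing carbon of one molecule to the methyl-bearing ring carbon of the other, and O6-C3 forms, joining the oxygen of the first molecule to the other carbon of the ring double bond. No bond breaks outright. C5-N7 drops to a double bond, and C9-C3 drops to a single bond.

Now the molecules, one at a time. The first is `C#[N+][O-]`, with labels `[CH:5]#[N+:7][O-:6]`: a chain of three heavy atoms, running C5, N7, O6. C5 carries one hydrogen and has a triple bond to N7. N7 has the formal plus charge. O6 is bonded to N7 alone and has the formal minus charge. That hydrogen is the only substituent on the chain.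

The second is `CC1=CC1`, with labels `C[C:9]1=[CH:3]C1`: a ring of three carbons, made up of C9, C3 and an unlabelled methylene carbon. C9 and C3 share the ring's double bond. C9 carries a methyl group, C3 carries one hydrogen, and the methylene carbon is bonded to both of them. So the two ends of the double bond differ by that one methyl group.

The product is `C[C@]12C=NO[C@H]1C2`, with labels `C[C@@:9]12C[C@@H:3]1[O:6][N:7]=[CH:5]2`. A new ring of five atoms runs C9, C5, N7, O6, C3 and closes back on C9. The ring of three carbons survives, and the two rings share the edge between C9 and C3. The methyl group stays on C9, whose four neighbours are now all carbons: the methyl carbon, C5, C3 and the methylene carbon. C3 keeps its hydrogen and now carries O6. C5 keeps its hydrogen too. Oxygen and nitrogen sit next to each other in the new ring, and the product is drawn with no formal charges. C9 and C3 are both drawn as stereocentres.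

Whole reaction, for later reference: `[CH:5]#[N+:7][O-:6].C[C:9]1=[CH:3]C1>>C[C@@:9]12C[C@@H:3]1[O:6][N:7]=[CH:5]2`.

For this reaction's class there is a card, counted over 54 reactions that we computed ourselves; as drawn, each is a 1,3-dipolar cycloaddition of a nitrile oxide to an alkene, and each has a path that joins its two ends; all of them pair a nitrile oxide with a cyclopropene. The level is ωB97M-V/def2-TZVP//B3LYP-D3(BJ)/def2-SVP in the gas phase, the energies are electronic, and a barrier counts from the separated molecules. On the card the middle eight tenths of the barriers run from 8.6 kcal/mol to 12.7 kcal/mol, around a median of 9.7 kcal/mol. Tried on its own members, each left out in turn, the median of the others misses the calculated barrier by 1.4 kcal/mol on the mean; 70% of these estimates lie within two kcal/mol. This reaction's own estimate, made without it, is 9.7 kcal/mol. The calculation gives a barrier of 13.4 kcal/mol. This barrier lies over the upper end of the span in which eight of ten of the card's barriers lie. The estimate came out 3.7 kcal/mol too low, a miss larger than the card's mean error of 1.4 kcal/mol. At the saddle point, C5-C9 measures 2.26 Å to 2.31 Å in eight of ten of the card's reactions, 2.28 Å by the card's estimate and 2.26 Å in the calculation; O6-C3 measures 2.35 Å to 2.52 Å in eight of ten of the card's reactions, 2.43 Å by the card's estimate and 2.44 Å in the calculation. As judged by how far its bonds have changed, the saddle point is early.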